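Which bonds change when the dimethylsilyl group of this molecule changes its oxygen, and what barrier does the step have?

As drawn, `C[SiH:6](C)[O:1]/[CH:7]=[CH:4]\[C:9](c1ccccc1F)=[O:3]>>C[SiH:6](C)[O:3]/[C:9](c1ccccc1F)=[CH:4]\[CH:7]=[O:1]` has the dimethylsilyl group on O1 and a fluorinated phenyl ring on C9. As drawn, from left to right, this step is a 1,5-shift of a silyl group between the two oxygens of a silyl enol ether of a 1,3-dicarbonyl compound.

Si6 bears two methyl groups and one hydrogen, and its fourth bond goes to O1. O1 is bonded to C7, which carries one hydrogen and a double bond to C4. C4 carries one hydrogen and is joined by a single bond to C9. C9 is a ketone carbon: it has a double bond to O3, and its third neighbour is the phenyl ring, which has fluorine on the ring carbon next to the one bonded to C9. O1 and C9 stand on the same side of the double bond between C7 and C4. The reacting atoms O1, C7, C4, C9 and O3 make up an open chain of five, with two oxygens at its ends and three carbons between them. Silicon is attached at one end, and O3 at the other end bears no silicon.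

The O1-Si6 bond breaks and the O3-Si6 bond forms. C7-O1 rises to a double bond and C9-C4 rises to a double bond. O3-C9 drops to a single bond and C4-C7 drops to a single bond. The bonds from silicon to its methyl groups and its hydrogen, the bonds of the fluorinated ring and the bond joining that ring to C9 stay as drawn.

The product is an isomer of the reactant, with silicon on O3. C9 now bears O3, the fluorinated ring and a double bond to C4, with O3 and C7 on the same side of that double bond. C7 is now an aldehyde carbon, bearing one hydrogen and a double bond to O1.

In this class one molecule passes through the saddle point; level, geometries and harmonic frequencies: B3LYP-D3(BJ)/def2-SVP; an ideal gas, 298.15 K, 1 atm; barriers count from the reactant at its lowest located minimum. Added here are the changes in zero-point energy and thermal enthalpy and the entropy term, which is minus the temperature times the change in entropy. 7.3 kcal/mol in electronic energy, 9.1 kcal/mol in free energy: a correction of +1.8 kcal/mol. The entropy term alone comes to +2.6 kcal/mol: a single molecule keeps its translation and nearly all its rotation on the way to the saddle point. Four in five of 106 counted reactions of the class show a correction from +0.4 kcal/mol to +2.2 kcal/mol, median +1.2 kcal/mol; here it lies inside that range. Among these reactions a correction of +1.2 kcal/mol brought the electronic barrier to the one in free energy, within a margin of 1.0 kcal/mol, in at least four cases in five. For this reaction the sum is 8.5 kcal/mol, the computed barrier 9.1 kcal/mol: a gap of 0.6 kcal/mol, inside the margin.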